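A: In `C/[C:3]([N:6]=[N+:8]=[N-:4])=[N:2]\c1cccc(C#N)c1>>C[c:3]1[n:6][n:8][n:4][n:2]1-c1cccc(C#N)c1` the one bond to be made is N2-N4, and no bond has to be broken outright.

B: What are those two atoms in the open structure?

A: N2 is the imine nitrogen, double-bonded to C3 and carrying the aryl ring with its cyano group. N4 is the terminal nitrogen of the azide group, and that group hangs on C3 through N6. So the chain N2, C3, N6, N8, N4 has its two ends joined by the new bond.

B: Is there a partner molecule anywhere?

A: There is none. The two structures are isomers, with the same atoms on both sides of the arrow.

B: How is the imine drawn?

A: The double bond between N2 and C3 is drawn with the aryl ring on the side of the methyl group, so the azide group stands opposite the aryl ring.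

B: And what does the product ring hold?

A: Five atoms as drawn: C3, N6, N8, N4 and N2, which is one carbon and four nitrogens, so `C[c:3]1[n:6][n:8][n:4][n:2]1-c1cccc(C#N)c1` is a tetrazole. The methyl group stands on C3 and the aryl ring on N2.

B: What becomes of the imine double bond?

A: Written with localised bonds, N2-C3 drops to a single bond and C3-N6 rises to a double bond.

B: And the azide chain?

A: The open structure has a formal positive charge on N8 and a formal negative charge on N4, and the ring as drawn has neither. Every atom of the chain stays joined to its neighbour, so nothing is lost there.

B: How high is the path to that closure?

A: Each number in a solvent rests on single points at the gas-phase geometries, in electronic energy at B3LYP-D3(BJ)/def2-SVP, and is set against the gas phase; the barrier is counted from the minimum at the reactant end of the path; up to 0.5 kcal/mol counts as about the same. The calculation finds a barrier of 14.9 kcal/mol in the gas phase for the closure of N2-N4.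

B: In acetonitrile the conductor-like model lowers the barrier by 0.6 kcal/mol and SMD lowers it by 1.4 kcal/mol.

A: In toluene the conductor-like model lowers the barrier by 0.3 kcal/mol and SMD lowers it by 1.0 kcal/mol: the first counts as about the same as in the gas phase.

B: In the conductor-like model the barrier comes out about the same in acetonitrile and in toluene: 0.3 kcal/mol apart.

A: Charges are IAO charges.

B: The labelled atoms are the imine nitrogen N2, the imine carbon C3 and the three azide nitrogens N6, N8 and N4, and the bonds that change at them are N2-N4, C3-N6, N2-C3, N6-N8 and N8-N4.

A: The labelled atoms bear 0.25 e less charge, whatever its sign, at the transition state than at the reactant end of the path. Of every 100 steps computed alike whose labelled atoms bear over 0.10 e less charge, signs aside, at the transition state, acetonitrile in the conductor-like model lowers the barrier in 31, leaves it about the same in 36 and raises it in 33: this step is one of the 31 with the lower barrier; in SMD acetonitrile lowers this step's barrier.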